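Which bonds have to be made and broken, atom by atom, in `[CH3:3][OH:7].C[C:9](C)=[N:1]c1cc(F)cc(F)c1>>[CH2:3]=[O:7].C[CH:9](C)[NH:1]c1cc(F)cc(F)c1`?

The step drawn here, read from left to right, is an uncatalysed transfer of two hydrogens from an alcohol to an imine.

Which bonds are new on the product side, and which are gone? H3-C9 and H7-N1 are new; H3-C3 and O7-H7 are gone. H3 passes from C3 to C9, and H7 passes from O7 to N1.

What does the alcohol become? The left side has methanol, `[CH3:3][OH:7]`, in which C3 bears three hydrogens and a single bond to O7, and O7 bears H7. The right side has formaldehyde, `[CH2:3]=[O:7]`, with two hydrogens on C3. C3-O7 rises to a double bond.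

What does the imine become? In `C[C:9](C)=[N:1]c1cc(F)cc(F)c1`, C9 bears two methyl groups and a double bond to N1, and N1 bears a benzene ring with two fluorine atoms, each meta to the ring carbon bonded to N1. The right side has the amine `C[CH:9](C)[NH:1]c1cc(F)cc(F)c1`, with one hydrogen each on C9 and N1. C9-N1 drops to a single bond.

By reaction energy is meant the difference between the separate, relaxed molecules of the two sides; all energies are electronic energies in the gas phase; one set of geometries, optimised at B3LYP-D3(BJ)/def2-SVP, serves both levels. For this step the calculation gives a reaction energy of 0.2 kcal/mol at M06-2X/def2-TZVP and of -0.6 kcal/mol at ωB97M-V/def2-TZVP; the shift is -0.8 kcal/mol; the two levels give the reaction energy opposite signs. In this class, with 168 steps counted, the median shift is -1.2 kcal/mol and eight of ten fall between -1.6 kcal/mol and -0.9 kcal/mol; this step, one of those counted, lies over that span. Given a further step of the class, take 1.2 kcal/mol off the value at M06-2X/def2-TZVP, and the result estimates its reaction energy at ωB97M-V/def2-TZVP; the margin is 0.4 kcal/mol, that span's farthest reach from its median; the margin tells how well the one level can stand in for the other in this class, not how accurate either is. Applied to this step, the rule turns 0.2 kcal/mol into -1.0 kcal/mol (less 1.2 kcal/mol), against -0.6 kcal/mol at ωB97M-V/def2-TZVP, a gap of 0.4 kcal/mol, inside the margin; since the margin is the span's longer side, a step beyond the end nearer the median can still lie inside it.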